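How do I get from an electronic barrier to a free-energy barrier, and what do I see when I take two different reactions through those steps side by side?

`[H]/[N:8]=[CH:2]/[CH:7](C)[CH2:12][CH2:14]N>>C/[CH:7]=[CH:2]\[NH2:8].N[CH:14]=[CH2:12]` is the first reaction, and `[H]/[N:15]=[CH:13]/C(O)[C:5](N)([OH:16])[C:9](=C)O>>C=[C:9](O)[CH:13](C(O)[C:5](N)=[O:16])[NH2:15]` is the second reaction. Let us read the two drawings one at a time.

Begin with what goes in. The reactant of the first reaction is `[H]/[N:8]=[CH:2]/[CH:7](C)[CH2:12][CH2:14]N`, a single open chain. At one end stands an imine: N8 carries one hydrogen and is doubly bonded to C2. C2 is joined to C7, a carbon that bears a methyl group and is the branching point of the chain. C7 is joined to the methylene carbon C12, and C12 is joined to C14. C14 bears an amino group and the hydrogen H14. Now count round: N8, C2, C7, C12, C14 and H14. The reacting atoms form a ring of six atoms at the transition state, and every bond that changes lies on that ring. One bond forms and two break. N8-H14 forms, while H14-C14 breaks: the hydrogen leaves carbon and arrives on the imine nitrogen. C7-C12 breaks, and that cut divides the chain into two fragments. The three other bonds of the ring change their order. C14-C12 rises to a double bond, C2-C7 rises to a double bond, and N8-C2 drops to a single bond. What is there at the end? Two enamines: `C/[CH:7]=[CH:2]\[NH2:8]`, in which N8 is now an amino nitrogen on a carbon-carbon double bond that carries the methyl group, and `N[CH:14]=[CH2:12]`, in which the old amino group stands on the new double bond. The imine is gone.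

How high is the barrier to all this, and in which kind of energy? The level is ωB97M-V/def2-TZVP on geometries from B3LYP-D3(BJ)/def2-SVP in the gas phase throughout; each barrier is counted from the minimum at the reactant end of the path. The frequencies at B3LYP-D3(BJ)/def2-SVP give the zero-point and thermal terms; the temperature is 298.15 K. For the first reaction, in kcal/mol: 57.9 in electronic energy, 53.7 with zero-point energy, 53.5 as an enthalpy, 54.4 as a free energy (harmonic, 1 atm), 54.1 as a free energy (low modes after Grimme, 1 M).

Now the second reaction. Its reactant is `[H]/[N:15]=[CH:13]/C(O)[C:5](N)([OH:16])[C:9](=C)O`, again a single open chain with an imine at one end: N15 carries one hydrogen and is doubly bonded to C13. C13 is joined to an unlabelled carbon that bears a hydroxyl group, and that carbon is joined to C5. C5 has four different neighbours: the hydroxyl-bearing carbon, an amino group, the hydroxyl oxygen O16 with its hydrogen H16, and C9. C9 belongs to an enol: it bears a hydroxyl group of its own and is doubly bonded to a terminal methylene carbon. The reacting atoms are N15, C13, C9, C5, O16 and H16, and they form a ring of six atoms at the transition state. Two bonds form and two break. N15-H16 forms and O16-H16 breaks: the hydrogen passes from oxygen to the imine nitrogen. C13-C9 forms and C5-C9 breaks: the enol group moves from C5 to C13, skipping the carbon between. C5-O16 rises to a double bond, and C13-N15 drops to a single bond. The product `C=[C:9](O)[CH:13](C(O)[C:5](N)=[O:16])[NH2:15]` is still one molecule. C5, with its amino group and its new double bond to O16, has become an amide carbon; C13 is now a saturated carbon carrying an amino group and the enol unit, which is drawn unchanged in itself.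

The barrier of the second reaction, kind by kind, in kcal/mol: 56.4 (electronic energy), 53.9 (with zero-point energy), 53.9 (enthalpy), 54.1 (free energy, harmonic, 1 atm), 54.0 (free energy, low modes after Grimme, 1 M).

Set side by side, the first reaction turns one molecule into two, the second reaction one into one; in both a hydrogen is among the atoms whose bonds form or break. The drawings show other likenesses. Each reactant is an open chain ending in an imine whose nitrogen carries a hydrogen; in each that nitrogen takes up a second hydrogen, the imine double bond becomes single, one carbon-carbon bond is cut, and six reacting atoms make the ring at the transition state. They show differences too. In the first reaction the moving hydrogen comes from a carbon, in the second reaction from an oxygen. The second reaction makes a new carbon-carbon bond and ends with an amide; the first reaction makes none and ends with two enamines. The second reactant carries three hydroxyl groups, the other none.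

What does the zero-point energy do to each barrier? In the calculation, adding zero-point energy moves the first reaction's barrier by -4.2 kcal/mol and the second reaction's by -2.5 kcal/mol: the first reaction's step is the lower by 1.7 kcal/mol. And the step from enthalpy to free energy? Going from enthalpy to free energy (harmonic, 1 atm) moves the first reaction's barrier by +0.9 kcal/mol and the second's by +0.2 kcal/mol: about the same step in both. Where does each zero-point step stand among other computed reactions of its own kind? The first reaction's zero-point step, -4.2 kcal/mol, lies between the first and the last tenth of the 1,588 computed reactions in which one molecule ends as more: median -4.2 kcal/mol, first and last tenth -6.1 kcal/mol and -2.3 kcal/mol. The second reaction's zero-point step, -2.5 kcal/mol, lies between the first and the last tenth of the 5,363 computed reactions in which one molecule stays one: median -2.2 kcal/mol, first and last tenth -3.9 kcal/mol and -0.9 kcal/mol. Moving the standard state from 1 atm to 1 M leaves both free-energy barriers as they are: in each reaction one species goes in and one saddle point comes out. Where do the two barriers stand relative to one another at the start and at the end of the walk? In electronic energy the first reaction's barrier is the higher by 1.5 kcal/mol, in free energy (low modes after Grimme, 1 M) by 0.1 kcal/mol: the gap has shrunk by 1.4 kcal/mol. On the zero-point step once again, the zero-point step is the lower for the reaction whose molecule ends as more, as in 73 of 100 pairs of this kind.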